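Start with what sits on the reacting atoms in `C[Si-:7](C)[S@@H+:8]C1(c2c(F)c(F)c(F)c(F)c2F)CC1>>C[SiH:7](C)[S:8]C1(c2c(F)c(F)c(F)c(F)c2F)CC1`: Si7 carries two methyl groups, and S8 carries H8 and a cyclopropane carbon. The step drawn here, read from left to right, is a shift of a hydrogen from sulfur to silicon in the Lewis adduct of a silylene with a single thiol molecule, the second half of the insertion into the S-H bond, computed in the gas phase. In the reactant, Si7 has three bonds, to the two methyl carbons and to S8, and it bears a formal negative charge. S8 also has three bonds, to Si7, to H8 and to the ring carbon, and it bears a formal positive charge. H8 is the only hydrogen on either reacting atom. The ring carbon on S8 is one of the three carbons of the cyclopropane ring, and the other two are methylene groups. The same carbon also carries a pentafluorophenyl group, a six-membered carbon ring with a fluorine on each of its five free positions, two of them on the carbons next to the point of attachment. S8 stands one atom away from that aryl ring, with the cyclopropane carbon between them. Across the step the S8-H8 bond breaks and the Si7-H8 bond forms, as H8 passes between two atoms that are directly bonded. In the product `C[SiH:7](C)[S:8]C1(c2c(F)c(F)c(F)c(F)c2F)CC1`, Si7 has four bonds, to the two methyl carbons, to S8 and to the former H8, and S8 has two, to Si7 and to the ring carbon. The product is drawn with both atoms neutral. Each barrier stands above the reactant at its lowest located minimum; the geometries are those optimised in the gas phase, and a solvent model enters by single-point energies on them; every barrier here is an electronic energy at B3LYP-D3(BJ)/def2-SVP. This step has a barrier of 10.1 kcal/mol in the gas phase and one of 11.5 kcal/mol in a conductor-like polarizable continuum model of toluene, a shift of +1.4 kcal/mol with the change of medium. Taking the 141 counted steps of the class together, the shift of the barrier has +2.0 kcal/mol as its median and +1.5 kcal/mol to +2.4 kcal/mol as the span of eight in ten; this step belongs to those counted and lies below that span. With a further step of the class in view, to get the barrier in the conductor-like model of toluene, add 2.0 kcal/mol to the one in the gas phase; the margin on that is 0.5 kcal/mol (so far does the span reach from its median); that margin is on the change of medium alone. Worked through for this step, 10.1 kcal/mol plus 2.0 kcal/mol equals 12.1 kcal/mol, while the conductor-like model of toluene gives 11.5 kcal/mol; the two lie 0.6 kcal/mol apart, outside the margin; with nothing added the gap would be 1.4 kcal/mol.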